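`C/[N:8]=[CH:1]/[CH:5]=[C:6](/[N+](=O)[O-])[CH3:3]>>C[NH:8]/[CH:1]=[CH:5]\[C:6]([N+](=O)[O-])=[CH2:3]`

`CC(=O)c1ccc(/[C:6](=[CH:5]/[CH:1]=[N:8]/C)[CH3:3])cc1>>CC(=O)c1ccc([C:6](/[CH:5]=[CH:1]\[NH:8]C)=[CH2:3])cc1`

Each of the two reactions drawn here, read from left to right, is a [1,5] sigmatropic shift of hydrogen from a methyl group, cis to the imine carbon and facing the lone pair of nitrogen, to the nitrogen of a 1-azadiene, giving a dienamine.

The two structures differ at one position: C6 carries a nitro group in the nitro member and a 4-acetylphenyl group in the 4-acetylphenyl member. The remaining atoms of the two reactants are identical. Each reactant is an open-chain imine conjugated with a carbon-carbon double bond, and its reacting atoms lie along the chain N8, C1, C5, C6, C3. N8 bears a methyl group and is double-bonded to C1, C1 is singly bonded to C5, and C5 is double-bonded to C6. C6 also bears C3, a methyl carbon that holds the migrating hydrogen H3. In both members H3-N8 forms and H3-C3 breaks in the same step. Along the chain, C3-C6 rises to a double bond, C5-C1 rises to a double bond, C6-C5 drops to a single bond and C1-N8 drops to a single bond. The varied group stands on C6, next to C3, the carbon from which H3 departs, and the bond joining C6 to that group neither forms nor breaks. In the nitro member the nitrogen of the group is bonded directly to C6. In the 4-acetylphenyl member a carbon of a six-membered ring is bonded to C6, and the acetyl group stands para to that carbon. Each product is a dienamine: N8 carries the former H3 and its methyl group, C1 and C5 are joined by a double bond, and C3 is a terminal methylene carbon on C6.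

The zero of both barriers is the reactant at its lowest located minimum; at 1.0 kcal/mol or less a gap counts as too close to call; no structure is optimised anew for the other kind of energy: geometries and harmonic frequencies are those of B3LYP-D3(BJ)/def2-SVP; the numbers compared are barriers at B3LYP-D3(BJ)/def2-SVP in the gas phase; for the free energies every molecule counts as an ideal gas at 1 atm and 298.15 K.

The nitro member comes to a barrier of 26.5 kcal/mol in electronic energy, the 4-acetylphenyl member to one of 24.6 kcal/mol; the 4-acetylphenyl member's is the lower by 1.9 kcal/mol.

In free energy the barrier is 24.3 kcal/mol for the nitro member and 22.7 kcal/mol for the 4-acetylphenyl member; the 4-acetylphenyl member's is the lower by 1.6 kcal/mol.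

With the change of the kind of energy the nitro member's barrier moves by -2.2 kcal/mol and the 4-acetylphenyl member's by -1.9 kcal/mol: the gap (the 4-acetylphenyl member's barrier less the nitro member's) goes from -1.9 kcal/mol to -1.6 kcal/mol and so moves by 0.3 kcal/mol.

Among 97 counted pairs that 87 reactions of the class form, the same change of the kind of energy moves a barrier by 1.8 kcal/mol in the median and a pair's gap by 0.3 kcal/mol, sizes without sign; eight of ten gaps move by 0.7 kcal/mol or less; counted over the 61 pairs whose gap is called in electronic energy: the same order in free energy in 59, the other order in none, too close to call in 2; the count takes in this pair too.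

For a further pair of this class, the estimate of the gap in free energy is the gap in electronic energy, to within 0.7 kcal/mol in eight cases of ten; a single barrier is another matter: its median move, 1.8 kcal/mol, is at least twice the gap's, 0.3 kcal/mol; the 0.7 kcal/mol comes from the spread of the gaps' moves and says nothing of the error of the harmonic treatment.

Worked on this pair: a move of 0.3 kcal/mol, within the allowance of 0.7 kcal/mol; the order of the two holds, with the 4-acetylphenyl member the lower in electronic energy as in free energy.

How often such an estimate holds was counted on some computed cases of the class; for further cases it may hold less often.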